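The five-membered ring of `COC(=O)[C:5]1=[C:2](OC)[N:10](C)[C:7](=[O:9])[C:6]1=[O:4]` carries a methoxy group on C2, a methyl group on N10 and an ester group on C5, with carbonyl groups at C6 and C7. The second member, `COC(=O)[C:5]1=[C:2](C(F)(F)F)[N:10](C)[C:7](=[O:9])[C:6]1=O`, has a trifluoromethyl group on C2 in place of the methoxy group. The step is drawn as `COC(=O)[C:5]1=[C:2](OC)[N:10](C)[C:7](=[O:9])[C:6]1=[O:4]>>COC(=O)[C:5](/[C:2](OC)=[N:10]/C)=[C:6]=[O:4].[C-:7]#[O+:9]`. N10-C7 and C7-C6 break, and C7 departs with O9 as carbon monoxide. C5-C2 drops to a single bond, while N10-C2 and C6-C5 each rise to a double bond and C7-O9 rises to a triple bond. The varied group thus stands on an atom outside both breaking bonds, directly bonded to N10.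

From the structures one would expect the lone pair of the methoxy oxygen to feed through the C2-C5 double bond into the ketone at C6 and the ester on C5. The forecaster reasoned that this conjugation would be dismantled on the way to the transition state, and that the methoxy group would stabilise the reactant more than the transition state. The forecaster argued that the trifluoromethyl group would work against the donation from nitrogen and would leave the ring less stabilised. The forecaster expected the imine-like C2 of the transition state to tolerate this acceptor with little penalty. The forecaster concluded that the trifluoromethyl member would have the lower barrier, and it guessed a size for the gap.

The setting, unless another is named: electronic energy, ωB97M-V/def2-TZVP//B3LYP-D3(BJ)/def2-SVP, the gas phase; a barrier is measured from the reactant at its lowest located minimum. On the direction of the effect, the blind forecast that the trifluoromethyl member would have the lower barrier holds: the barrier in electronic energy above the reactant at its lowest located minimum at ωB97M-V/def2-TZVP//B3LYP-D3(BJ)/def2-SVP in the gas phase for the methoxy member, 43.3 kcal/mol, is higher than that for the trifluoromethyl member, 41.1 kcal/mol. The blind forecast of 4.0 kcal/mol for the gap by which the trifluoromethyl member would lie below the other, both barriers taken in electronic energy above the reactant at its lowest located minimum at ωB97M-V/def2-TZVP//B3LYP-D3(BJ)/def2-SVP in the gas phase, came out 1.8 kcal/mol too large, which counts as a hit. Between the two members, the barrier in electronic energy above the reactant at its lowest located minimum at ωB97M-V/def2-TZVP//B3LYP-D3(BJ)/def2-SVP in the gas phase of the methoxy member lies 2.2 kcal/mol above that of the trifluoromethyl member. At the level of the geometries, the barrier in electronic energy above the reactant at its lowest located minimum at B3LYP-D3(BJ)/def2-SVP in the gas phase for the methoxy member, 46.6 kcal/mol, is higher than that for the trifluoromethyl member, 43.3 kcal/mol.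

The two saddle points come next. Bond orders are Wiberg bond orders in the IAO basis, at B3LYP-D3(BJ)/def2-SVP. On the position along the path, the transition state is late in both members. N10 is the atom of a breaking bond that stands next to C2, and N10-C7 is the bond to ask about at the start. The two members are about the same in the N10-C7 distance and the mean share of their change in bond order that the two breaking bonds have made, all at the transition state. The remaining breaking bond is C7-C6, where C7-C6 at the transition state of the trifluoromethyl member, 2.16 Å, is shorter than that bond at the transition state of the methoxy member, 2.26 Å. For the evenness of the bond changes, the synchronicity at the transition state of the trifluoromethyl member, 0.93, is smaller than that at the transition state of the methoxy member, 0.99. At the end of the step, the reaction energy in electronic energy between the separate, relaxed molecules of the two sides at ωB97M-V/def2-TZVP//B3LYP-D3(BJ)/def2-SVP in the gas phase for the methoxy member, 30.4 kcal/mol, is higher than that for the trifluoromethyl member, 24.4 kcal/mol.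

Does the distance at the transition state go along with the barrier here?

In this pair the lower barrier in electronic energy above the reactant at its lowest located minimum at ωB97M-V/def2-TZVP//B3LYP-D3(BJ)/def2-SVP in the gas phase goes with the shorter C7-C6 distance at the transition state.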